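`C[c:3]1[n:2][n:8][cH:10][n:4][n:6]1.COC(=O)O[CH:5]=[CH2:1]>>COC(=O)O[C@@H:5]1[C@@:3]2(C)[N:2]=[N:8][C@H:10]([N:4]=[N:6]2)[CH2:1]1`

`C[c:3]1[n:2][n:8][cH:10][n:4][n:6]1.C1CC1[CH:5]=[CH2:1]>>C[C@@:3]12[N:2]=[N:8][C@@H:10]([N:4]=[N:6]1)[CH2:1][C@H:5]2C1CC1`

The pair shown is made of two reactions of a single class: each time, from left to right as drawn, a Diels-Alder reaction of an azine with an alkene or allene.

Both members start from the same ring, `C[c:3]1[n:2][n:8][cH:10][n:4][n:6]1`: six atoms in the order C3, N2, N8, C10, N4, N6, with a methyl group on C3 and a hydrogen on C10. The second molecule on each left-hand side is an alkene: C1 is its methylene end, C5 the carbon carrying the group. Each right-hand side is one bicyclic molecule, with C3 and C10 as bridgeheads. Note for later: the new bonds are the two carbon-carbon bonds C3-C5 and C10-C1. No bond is gone outright. C3-N2, C3-N6, N8-C10, N4-C10 and C5-C1 each drop to a single bond; N2-N8 and N6-N4 each rise to a double bond. The one changed group is the substituent on C5. In the methoxycarbonyloxy member it is methoxycarbonyloxy, bound to C5 through oxygen; in the cyclopropyl member it is a cyclopropyl ring, bound to C5 through one ring carbon. So on both sides of both reactions the group sits directly on an atom whose bonds change: on the left an alkene carbon, on the right a ring carbon bonded to the bridgehead C3.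

The four numbers rest on the structures optimised at B3LYP-D3(BJ)/def2-SVP; lower means more negative or less positive, and a lower member is named only where the two differ by more than 1.0 kcal/mol; one definition serves both members: right-hand side less left-hand side, taken between the separate, relaxed molecules of the two sides; the four reaction energies are electronic energies, computed for the gas phase.

For the reaction energy at M06-2X/def2-TZVP the calculation returns -21.8 kcal/mol for the methoxycarbonyloxy member and -23.3 kcal/mol for the cyclopropyl member, so that the cyclopropyl member lies 1.5 kcal/mol lower.

Taken at ωB97M-V/def2-TZVP, the reaction energy is -24.6 kcal/mol in the methoxycarbonyloxy member's case and -25.9 kcal/mol in the cyclopropyl member's; the cyclopropyl member's reaction energy is the lower of the two, by 1.3 kcal/mol.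

Subtracting the methoxycarbonyloxy member's reaction energy from the cyclopropyl member's gives the energy of a formal exchange: the cyclopropyl member's reaction forwards, the methoxycarbonyloxy member's backwards.

The step from M06-2X/def2-TZVP to ωB97M-V/def2-TZVP changes the reaction energy of the methoxycarbonyloxy member by -2.8 kcal/mol and that of the cyclopropyl member by -2.6 kcal/mol; with its sign, the difference is -1.5 kcal/mol before and -1.3 kcal/mol after the change, 0.2 kcal/mol apart.

For this class the count runs over 319 pairs, which draw on 277 reactions: 0.3 kcal/mol is the median size of a difference's change, 2.9 kcal/mol that of a reaction energy's shift; in eight pairs out of ten the change is 0.7 kcal/mol or less; a lower member is named at M06-2X/def2-TZVP in 234 pairs; at ωB97M-V/def2-TZVP that member stays lower in 206, gives way in none, and the call is too close in 28; the pairs counted for the class include this pair.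

In the case of one more pair from this class, take the difference as it stands at M06-2X/def2-TZVP and use that value at ωB97M-V/def2-TZVP: eight pairs out of ten stay within 0.7 kcal/mol; of the 234 ranked pairs the ranking survives in 206; one reaction energy alone shifts by 2.9 kcal/mol in the median, at least double the 0.3 kcal/mol of a difference; whether either level is right in itself, these counts do not say.

This pair: a change of 0.2 kcal/mol in the difference, within the 0.7 kcal/mol that covers eight pairs in ten; the cyclopropyl member stays the lower member, at M06-2X/def2-TZVP and at ωB97M-V/def2-TZVP.

How often such an estimate holds was counted on some computed cases of the class; for further cases it may hold less often.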